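What barrier and what reaction energy does the step `F[C:6]([CH:8]=[CH2:2])=[CH2:7].CN(C)C(=O)C[CH:3]=[O:1]>>CN(C)C(=O)C[C@H:3]1[CH2:7][C:6](F)=[CH:8][CH2:2][O:1]1` have at each level of theory applied to one set of optimised structures?

The ring of atoms in which the bonds change has six members at the saddle point: C7, C6, C8, C2, O1 and C3. The diene `[CH2:2]=[CH:8][C:6](=[CH2:7])F` brings C7, C6, C8 and C2, and the heterodienophile `CN(C)C(=O)C[CH:3]=[O:1]` brings C3 and O1. Two bonds form, C7-C3 and C2-O1. C3-O1 drops to a single bond, and so do C7-C6 and C8-C2, while C6-C8 rises to a double bond. The product `CN(C)C(=O)C[C@H:3]1[CH2:7][C:6](F)=[CH:8][CH2:2][O:1]1` is a six-membered ring holding one oxygen, with fluorine on C6 and the side chain ending in the dimethylamide group on C3. The step drawn here, read from left to right, is a hetero-Diels-Alder reaction of a diene with a heterodienophile. The transition state on this path is exo.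

The saddle point and the minima on both sides were optimised at B3LYP-D3(BJ)/def2-SVP, and every other level here is a single point on those geometries. How high is the barrier, what is the reaction energy, and how far do these numbers differ from one level to the next?

The setting, unless another is named: electronic energy, B3LYP-D3(BJ)/def2-SVP, the gas phase, with a barrier measured from the separated molecules. The calculation finds a 20.1 kcal/mol barrier at B3LYP-D3(BJ)/def2-SVP in the gas phase, in electronic energy, above the separated molecules. Beside it stands a -28.0 kcal/mol reaction energy at B3LYP-D3(BJ)/def2-SVP in the gas phase, in electronic energy, between the separate, relaxed molecules of the two sides.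

A change of basis set comes next, and single points on those geometries give a 19.3 kcal/mol barrier at B3LYP-D3(BJ)/6-31G(d)//B3LYP-D3(BJ)/def2-SVP in the gas phase, in electronic energy, above the separated molecules. For the two sides of the step, the same geometries yield a -27.8 kcal/mol reaction energy at B3LYP-D3(BJ)/6-31G(d)//B3LYP-D3(BJ)/def2-SVP in the gas phase, in electronic energy, between the separate, relaxed molecules of the two sides. From B3LYP-D3(BJ)/def2-SVP to B3LYP-D3(BJ)/6-31G(d)//B3LYP-D3(BJ)/def2-SVP the barrier, counted from the separated molecules, moves by 0.8 kcal/mol: the two values count as about the same; both barriers are in electronic energy in the gas phase.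

The remaining level uses another functional and another basis set, and on the same geometries it yields a 25.0 kcal/mol barrier at ωB97X-D/6-311+G(d,p)//B3LYP-D3(BJ)/def2-SVP in the gas phase, in electronic energy, above the separated molecules. Its companion for the whole step is a -28.4 kcal/mol reaction energy at ωB97X-D/6-311+G(d,p)//B3LYP-D3(BJ)/def2-SVP in the gas phase, in electronic energy, between the separate, relaxed molecules of the two sides. From B3LYP-D3(BJ)/def2-SVP to ωB97X-D/6-311+G(d,p)//B3LYP-D3(BJ)/def2-SVP the barrier, counted from the separated molecules, rises by 4.9 kcal/mol; both barriers are in electronic energy in the gas phase.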